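`C[C:7](=[CH2:3])[CH-:8][N+:1]#[C:2]c1ccc(F)cc1`

A para-fluorophenyl ring sits on C2, a methyl group on C7, two hydrogens on C3 and one hydrogen on C8: `C[C:7](=[CH2:3])[CH-:8][N+:1]#[C:2]c1ccc(F)cc1>>C[C:7]1=[CH:8][N:1]=[C:2](c2ccc(F)cc2)[CH2:3]1`.

As drawn, from left to right, this step is a 1,5-electrocyclisation of a C-vinyl nitrile ylide.

The reactant is an open chain that runs C3, C7, C8, N1, C2, with a formal positive charge on N1 and a formal negative charge on C8. C3 is the methylene end of the carbon-carbon double bond C7-C3, and C2 is the carbon end of the triple bond C2-N1. The two ends of the chain join: C2-C3 forms as the new bond and closes a five-membered ring of C2, C3, C7, C8 and N1. C7-C3 drops to a single bond, C8-C7 rises to a double bond, and C2-N1 drops to a double bond. In the product, `C[C:7]1=[CH:8][N:1]=[C:2](c2ccc(F)cc2)[CH2:3]1`, both formal charges are gone, C3 is a ring methylene between C2 and C7, and N1 is a neutral ring nitrogen.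

Geometries from B3LYP-D3(BJ)/def2-SVP; on them electronic energies in the gas phase, barriers from the reactant at its lowest located minimum. Between M06-2X/def2-TZVP and ωB97M-V/def2-TZVP this step's barrier moves by -3.0 kcal/mol: from 13.6 kcal/mol to 10.6 kcal/mol. Its class, 73 steps computed alike, has a median of -2.8 kcal/mol for that change, with eight of ten from -3.2 kcal/mol to -2.6 kcal/mol: this step lies inside that span. For a next step of this class computed alike, add the class's median to its barrier at M06-2X/def2-TZVP and allow 0.4 kcal/mol either way for the barrier at ωB97M-V/def2-TZVP: eight of ten or more of the counted steps lay inside. This step's own barriers, 13.6 kcal/mol at M06-2X/def2-TZVP and 10.6 kcal/mol at ωB97M-V/def2-TZVP, differ by 3.0 kcal/mol; adding the median gives 10.8 kcal/mol and leaves 0.2 kcal/mol: within the allowance. The 73 steps counted do not include this step.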